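The structures on the two sides are `[n:10]1[c:4](C)[n:8][n:3][c:6]([n:1]1)-c1ccc(cc1)C(Nc1c(c2CC(Oc2c(CN2CCCCC2)c1C)(C)C)C)=O.[CH:5]1=[CH:2][C@@H]2CC[C@H]1C2>>C1CN(Cc2c3OC(C)(Cc3c(c(NC(=O)c3ccc(cc3)[C@@:6]34[N:1]=[N:10][C@@:4]([N:8]=[N:3]3)([C@@H:5]3[C@@H]5C[C@H]([C@H:2]43)CC5)C)c2C)C)C)CCC1`. This is a cycloaddition of an alkene to a tetrazine, as far as the bicycle that still holds nitrogen. The substrate holds a six-membered ring of four nitrogen atoms and two carbon atoms. Its ring carbon C4 bears a methyl group, and its ring carbon C6 bears a benzene ring that carries an amide at the opposite ring position. In the norbornene, C2 and C5 are joined by the double bond. In the product, C6 is bonded to C2 and C4 is bonded to C5. C2-C5 becomes single in the product. N3-C6, C6-N1, C4-N8 and C4-N10 drop to single bonds there, and N8-N3 and N1-N10 rise to double bonds.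

The forecaster had the structures, the changing bonds, the method and the questions, but no number. The forecaster reasoned that the tetrazine should be only moderately activated. The forecaster thought that the methyl group on C4 would donate electron density. The forecaster judged that the aryl group on C6 would be only mildly withdrawing through its para amide. The alkene was thought to carry no activating group, and its reactivity was thought to come mainly from the ease with which its carbons pyramidalize. Such a tetrazine should react slowly compared with more electron-poor examples. The forecaster reasoned that contacts between the partners would be lost in part at the saddle point, and that this should make the barrier higher than one counted from separated partners.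

The forecaster reasoned that any difference between the forming bonds should come from the tetrazine because the symmetric alkene offered no polarizing substituent. The forecaster reasoned that donation from the methyl group should make C4 slightly less electrophilic. C6 was thought to be somewhat more electrophilic, and the aryl group should stabilize developing character there. The forecaster concluded that C6-C2 should be slightly shorter than C4-C5 in the transition structure.

Energies come next. Energies are gas-phase electronic energy, counted from the partners' complex. A neural network potential named OrbMol v2 gave both energies and geometries. The potential imitates ωB97M-V/def2-TZVPD. A small network trained on related steps at the potential's target DFT level corrected geometries and energies alike. The calculation arrives at an activation barrier of 15.2 kcal/mol. The blind guess of 14.0 kcal/mol for the barrier turned out 1.2 kcal/mol too low. The step as a whole carries a -21.6 kcal/mol reaction energy between the minima at either end. The start is one located arrangement of the partners, in one conformer, which need not be the lowest.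

The bonds of the saddle point are the next question. Bond orders (Wiberg) and charges were taken from GFN2-xTB. The saddle point has C6-C2 with a bond order of 0.26 in the transition state and C4-C5 with a bond order of 0.29. The alkene shows C2-C5 with a bond order of 1.52. Around C6 the ring has N3-C6 with a bond order of 1.22 and C6-N1 with a bond order of 1.26. Around C4 it has C4-N8 with a bond order of 1.22 and C4-N10 with a bond order of 1.25. The nitrogen pairs show N8-N3 with a bond order of 1.56 and N1-N10 with a bond order of 1.51.

Distances complete the picture. The new bonds show C6-C2 at 1.56 Å at the path's product end and C4-C5 measuring 1.55 Å at the path's end. The computed saddle point shows a C6-C2 separation of 2.20 Å. The guess of 2.20 Å for C6-C2 came out right to the printed digit. C6-C2 at the saddle, 2.20 Å, is longer than C4-C5, 2.15 Å. The blind guess of 2.26 Å for C4-C5 at the saddle ended up 0.11 Å too long.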